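Bonds to account for in `[CH:1]#[N+:9][O-:3].COC(=O)[C:5]#[C:6]c1ccccc1>>COC(=O)[c:5]1[cH:1][n:9][o:3][c:6]1-c1ccccc1`: C1-C5 and O3-C6 are the two that form, nothing is drawn as breaking outright, and C1-N9 and C5-C6 are the triple bonds that have to give up order, alongside N9-O3. As drawn, from left to right, this step is a 1,3-dipolar cycloaddition of a nitrile oxide to an alkyne.

The nitrile oxide is a chain of three heavy atoms: C1, N9, O3. C1 carries one hydrogen and is triple-bonded to N9. N9 carries the formal positive charge and is singly bonded to O3, which carries the formal negative charge. The two ends of this chain, C1 and O3, are the atoms that take up new bonds, and N9 in the middle takes up none.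

The alkyne has its triple bond between C5 and C6, and neither carbon bears a hydrogen. C5 bears the ester group, a methyl ester joined through its carbonyl carbon. C6 bears the phenyl ring, joined directly. The pairing drawn here is C1 with C5, the carbon that bears the ester, and O3 with C6, the carbon that bears the phenyl ring.

What is new in the product is a five-membered ring of C1, N9, O3, C6 and C5, closed through C1-C5 and O3-C6. C1 keeps its hydrogen, C5 its ester group and C6 its phenyl ring, while O3 now links N9 to C6. C1-N9 and C5-C6, triple bonds in the starting molecules, now stand as ring bonds, and the formal charges on N9 and O3 are gone.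

The geometries come from B3LYP-D3(BJ)/def2-SVP; the barriers, electronic energies in the gas phase, count from the separated molecules. The barrier of this step: 14.5 kcal/mol at M06-2X/def2-TZVP; 12.7 kcal/mol at ωB97M-V/def2-TZVP; the move, -1.8 kcal/mol. Eight of ten of the 107 steps of its class computed alike show a move between -3.8 kcal/mol and -1.5 kcal/mol, with a median of -2.9 kcal/mol: this step lies inside that span. For a next step of this class computed alike: add the class's median to the barrier at M06-2X/def2-TZVP and allow for 1.4 kcal/mol: so near the sum came to the barrier at ωB97M-V/def2-TZVP in eight of ten or more of these steps. Tried on this step: 11.6 kcal/mol expected, 12.7 kcal/mol found at ωB97M-V/def2-TZVP: off by 1.1 kcal/mol, inside the allowance.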